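The forecaster could see the structures and the bonds that change, and it could see no number of the calculation. The step as drawn is `C[C:8](C)([CH:9]=[CH2:4])[O:3][c:2]1c2ccccc2nc(NC[C@@H]2CCC[C@@H]2NCc2ccc(Cl)c(Cl)c2)[cH:1]1>>C[C:8](C)=[CH:9][CH2:4][C@@H:1]1C(NC[C@@H]2CCC[C@@H]2NCc2ccc(Cl)c(Cl)c2)=Nc2ccccc2[C:2]1=[O:3]`. The drawing shows the Claisen rearrangement of an allyl aryl ether.

In the reactant, O3 links the ring carbon C2 to C8, a carbon with two methyl groups and a vinyl group made of C9 and C4. C1 is the ring carbon next to C2 and bears a hydrogen. Across the drawing, C8-O3 breaks and C4-C1 forms. O3-C2 becomes double, C2-C1 becomes single, C9-C8 rises to a double bond and C4-C9 turns into a single bond.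

The forecaster pictured one concerted shift. The forecaster reasoned that the ring would have to be disrupted at a cost in energy. It reasoned that three features should lower the barrier. The tertiary C8 should weaken the breaking bond and give a well-stabilised departing allyl unit. The amino group on the carbon next to C1 should make C1 unusually nucleophilic. The pyridine-type ring should be easier to disrupt than benzene, and the amidine of the product should add stabilisation. The forecaster concluded that these features would bring the barrier down from that of a plain allyl phenyl ether. For the transition state, bond breaking was expected to run ahead of bond making. The forecaster reasoned that the tertiary centre would let C8-O3 stretch well beyond its normal length. It expected C4-C1 to remain long, since C1 should engage only after substantial cleavage.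

The origin of the energies and coordinates is OrbMol v2, which is a neural network potential. For the energies, the zero is the minimum at the start of the path, in gas-phase electronic energy. The computed step carries a reaction energy of -5.3 kcal/mol from the first minimum to the last. For the height of the step, the calculation yields a barrier that comes to 28.3 kcal/mol. The blind guess of 29.0 kcal/mol for the barrier came out 0.7 kcal/mol too high. The barrier belongs to a single starting conformer.

Now the bonds at the saddle point. For how far they have changed, the bond orders are of Wiberg's kind, taken from GFN2-xTB. The two bonds drawn as forming and breaking show a C4-C1 bond order of 0.30 at the saddle and a C8-O3 bond order of 0.32. At C2, the optimised structure shows a C2-C1 bond order of 1.28 and an O3-C2 bond order of 1.41. On the allyl side, it has a C9-C8 bond order of 1.35 and a C4-C9 bond order of 1.55.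

The new bond comes up in the lengths: the product shows C4-C1 at 1.56 Å at the product end of the path, and the saddle point shows a C4-C1 length of 2.24 Å in the transition structure. The guess of 2.42 Å for C4-C1 came out 0.18 Å too long. For the breaking bond, the reactant has C8-O3 measuring 1.45 Å in the path's first minimum, and the saddle point has C8-O3 measuring 2.05 Å at the saddle. The guess of 2.22 Å for C8-O3 proved 0.17 Å too long. The potential was built to copy ωB97M-V/def2-TZVPD. To match DFT on like steps, the energy of the saddle point was lowered by three tenths of a kcal/mol.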